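How high is the barrier of this step, and which of the numbers quoted for one saddle point counts as the barrier?

Let us start with the drawing: `CS/[CH:7]=[CH:6]/[C:5](C)=[CH2:9].CCOC(=O)[C:4]#[CH:1]>>CCOC(=O)[C:4]1=[CH:1][CH2:9][C:5](C)=[CH:6][C@H:7]1SC`. A methylthio group sits on C7, a methyl group sits on C5, and C9 is a methylene end. The partner has an ethyl ester group on C4 and a hydrogen on C1. Two bonds form, C9-C1 and C7-C4, and the product holds a six-membered ring. C5-C6 rises to a double bond, while C9-C5 and C6-C7 each drop to a single bond. The triple bond C1-C4 drops to a double bond.

As drawn, from left to right, this step is a Diels-Alder reaction with an alkyne as the dienophile.

Turning an acyl group about its bond to the alkyne carbon can give more than one saddle point, and only one of them is given here, so its barrier is not shown to be the lowest; in a check of twelve reactions of ester and ketone alkynes (b3lyp-d3bj with def2-svp, three starts each, one group turned) two or three were found, the next about as high as the lowest on ten.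

Working from the structures alone, the forecaster reasoned that the methylthio and methyl groups would push electron density into the diene and that the ester group would pull density out of the alkyne. It reasoned that the large orbital coefficient of the diene would stand opposite the large one of the alkyne. Such a matched pair should bring the barrier well below that of an unsubstituted diene and alkyne. A penalty should remain for bending the alkyne and for losing the conjugation of the sulfur lone pair with the diene. For the reaction energy, the forecaster reasoned that two pi bonds would be traded for two sigma bonds. It thought the alkyne pi bond would be weaker than the alkene pi bond left behind, so an alkyne partner should release more energy than an alkene partner. The ester should stay conjugated with the new C4-C1 double bond.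

Now we fix our terms: the level is ωB97M-V/def2-TZVP//B3LYP-D3(BJ)/def2-SVP in the gas phase, the energies are given in electronic energy and a barrier is counted from the separated molecules, unless something else is named. The calculation finds a barrier that comes to 14.5 kcal/mol in electronic energy above the separated molecules at ωB97M-V/def2-TZVP//B3LYP-D3(BJ)/def2-SVP in the gas phase. As for the height of this climb, the blind forecast of 18.0 kcal/mol for the barrier in electronic energy above the separated molecules at ωB97M-V/def2-TZVP//B3LYP-D3(BJ)/def2-SVP in the gas phase came out 3.5 kcal/mol too high.

That is one number for the saddle point, and we can now walk through the other kinds of energy one at a time.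

Zero-point energy comes first, with a barrier that comes to 15.5 kcal/mol in electronic energy with zero-point energy above the separated molecules at ωB97M-V/def2-TZVP//B3LYP-D3(BJ)/def2-SVP in the gas phase. At B3LYP-D3(BJ)/def2-SVP in the gas phase, electronic energy with zero-point energy in place of electronic energy moves the barrier, counted from the separated molecules, by 1.0 kcal/mol: the two values count as about the same.

Enthalpy is next, and here the saddle point carries a barrier that comes to 14.9 kcal/mol in enthalpy above the separated molecules at ωB97M-V/def2-TZVP//B3LYP-D3(BJ)/def2-SVP in the gas phase. At B3LYP-D3(BJ)/def2-SVP in the gas phase, enthalpy in place of electronic energy moves the barrier, counted from the separated molecules, by 0.4 kcal/mol: the two values count as about the same.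

Free energy is the next kind, and for it the same saddle point has a barrier that comes to 29.2 kcal/mol in free energy (harmonic, 1 atm) above the separated molecules at ωB97M-V/def2-TZVP//B3LYP-D3(BJ)/def2-SVP in the gas phase. At B3LYP-D3(BJ)/def2-SVP in the gas phase, free energy (harmonic, 1 atm) in place of electronic energy raises the barrier, counted from the separated molecules, by 14.7 kcal/mol.

Then there is the treatment of the soft vibrations. The treatment of low modes after Grimme places each vibration's entropy between that of a harmonic oscillator and that of a free rotor, closer to the rotor the softer the vibration, while zero-point energy and enthalpy stay harmonic. This treatment gives a barrier that comes to 29.8 kcal/mol in free energy (low modes after Grimme, 1 atm) above the separated molecules at ωB97M-V/def2-TZVP//B3LYP-D3(BJ)/def2-SVP in the gas phase.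

The standard state is the last thing to change. Harmonic modes give a barrier that comes to 27.3 kcal/mol in free energy (harmonic, 1 M) above the separated molecules at ωB97M-V/def2-TZVP//B3LYP-D3(BJ)/def2-SVP in the gas phase. The Grimme treatment gives a barrier that comes to 27.9 kcal/mol in free energy (low modes after Grimme, 1 M) above the separated molecules at ωB97M-V/def2-TZVP//B3LYP-D3(BJ)/def2-SVP in the gas phase.

So much for the climb; what remains is where the step leads. The path ends with a reaction energy of -66.5 kcal/mol in electronic energy between the minima at the two ends of the path at ωB97M-V/def2-TZVP//B3LYP-D3(BJ)/def2-SVP in the gas phase. Its two ends also show a reaction energy of -67.4 kcal/mol in electronic energy between the minima at the two ends of the path at B3LYP-D3(BJ)/def2-SVP in the gas phase. The two sides show a reaction energy of -71.7 kcal/mol in electronic energy between the separate, relaxed molecules of the two sides at ωB97M-V/def2-TZVP//B3LYP-D3(BJ)/def2-SVP in the gas phase. The blind forecast of -45.0 kcal/mol for the reaction energy in electronic energy between the separate, relaxed molecules of the two sides at ωB97M-V/def2-TZVP//B3LYP-D3(BJ)/def2-SVP in the gas phase came out 26.7 kcal/mol too high.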